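I start with the region in which the bonds change. At the saddle point two of the reacting atoms form a ring of three atoms with the bridging oxygen. Let me see where that comes from in the structures.

The reactant is `CCc1cc(N)no1`, with labels `CC[c:7]1o[n:8][c:5](N)[cH:9]1`. It is a ring of five atoms. C7 carries the ethyl group and is bonded to the ring oxygen and to C9. The oxygen is bonded to N8. N8 is bonded to C5, which carries the amino group. C5 is bonded to C9, and C9 carries a hydrogen.

The product is `CC[C:7]12O[N:8]1[C:5](N)=[CH:9]2`. Here C7 is bonded to N8 as well. So C7-N8 forms. That new bond cuts across the old ring. On one side lie C7, the oxygen and N8. On the other side lie C7, N8, C5 and C9. The product is therefore two small rings that share one bond. In the drawing, the double bond of the product lies between C5 and C9. No bond of the reactant breaks.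

Now I want energies. How high is the climb to the saddle point? How far does the product end lie from the reactant end? And how does each answer move when the level changes while the geometries stay fixed? I settle the convention: barriers are counted from the minimum at the reactant end of the path; unless something else is named they are given in electronic energy, in the gas phase, at B3LYP-D3(BJ)/def2-SVP.

I take the geometry's own level to begin with. The calculation gives a barrier in electronic energy above the minimum at the reactant end of the path at B3LYP-D3(BJ)/def2-SVP in the gas phase that comes to 89.4 kcal/mol. For the two ends it gives a reaction energy of 69.4 kcal/mol in electronic energy between the minima at the two ends of the path at B3LYP-D3(BJ)/def2-SVP in the gas phase.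

Next I turn to the closest relative by name. The calculation then gives a barrier in electronic energy above the minimum at the reactant end of the path at B3LYP/def2-SVP//B3LYP-D3(BJ)/def2-SVP in the gas phase that comes to 89.1 kcal/mol. As for the shift, at B3LYP-D3(BJ)/def2-SVP, in electronic energy, the D3(BJ) dispersion term moves the barrier, counted from the minimum at the reactant end of the path, by 0.3 kcal/mol, which counts as about the same. The ends of the path come with a reaction energy of 69.1 kcal/mol in electronic energy between the minima at the two ends of the path at B3LYP/def2-SVP//B3LYP-D3(BJ)/def2-SVP in the gas phase.

Now the next name in the row, again as a single point on each of the same structures. The calculation gives a barrier in electronic energy above the minimum at the reactant end of the path at M06-2X/def2-TZVP//B3LYP-D3(BJ)/def2-SVP in the gas phase that comes to 87.4 kcal/mol. Against the starting value, in electronic energy in the gas phase, the change from B3LYP-D3(BJ)/def2-SVP to M06-2X/def2-TZVP//B3LYP-D3(BJ)/def2-SVP lowers the barrier, counted from the minimum at the reactant end of the path, by 2.0 kcal/mol. For the two ends it gives a reaction energy of 65.5 kcal/mol in electronic energy between the minima at the two ends of the path at M06-2X/def2-TZVP//B3LYP-D3(BJ)/def2-SVP in the gas phase.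

One level remains. What does it give for the climb? The calculation gives a barrier in electronic energy above the minimum at the reactant end of the path at ωB97M-V/def2-TZVP//B3LYP-D3(BJ)/def2-SVP in the gas phase that comes to 86.2 kcal/mol. Between the ends it gives a reaction energy of 65.5 kcal/mol in electronic energy between the minima at the two ends of the path at ωB97M-V/def2-TZVP//B3LYP-D3(BJ)/def2-SVP in the gas phase. As for the shift of the barrier, in electronic energy in the gas phase, the change from B3LYP-D3(BJ)/def2-SVP to ωB97M-V/def2-TZVP//B3LYP-D3(BJ)/def2-SVP lowers the barrier, counted from the minimum at the reactant end of the path, by 3.2 kcal/mol.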